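`O=C[C@H]1[C@H](C(F)(F)F)[C@@H:9]2[C:7](=O)[O:5][C@H:4]1[CH:1]=[CH:6]2`

C7 carries a doubly bonded oxygen and is joined to the ring oxygen O5 and to C9. O5 is bonded to C4. A double bond joins C1 and C6, with C1 attached to C4 and C6 attached to C9. The formyl group sits on the ring carbon next to C4, and the trifluoromethyl group sits on the ring carbon next to C9.

Drawn in full, the step is `O=C[C@H]1[C@H](C(F)(F)F)[C@@H:9]2[C:7](=O)[O:5][C@H:4]1[CH:1]=[CH:6]2>>O=[C:7]=[O:5].O=C[C@H]1[C@H](C(F)(F)F)[CH:9]=[CH:6][CH:1]=[CH:4]1`.

The step drawn here, read from left to right, is a retro-Diels-Alder loss of carbon dioxide from the bicyclic adduct of a 2-pyrone and an alkene.

C9-C7 and C4-O5 break. O5-C7 rises to a double bond. C9-C6 and C1-C4 each rise to a double bond, and C6-C1 drops to a single bond.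

The forecaster reasoned that electrons would move in a ring, so the step should pass through a single transition state with no intermediate and run in one stage. The forecaster reasoned that oxygen lone pairs would start to build the second double bond of carbon dioxide as C4-O5 stretched. It thought that C9-C7 would gain less until the ring diene was nearly formed. From this one would expect C4-O5 to lead at the transition state and C9-C7 to catch up on the far side of it. The forecaster reasoned that the stability of carbon dioxide would make the reaction roughly thermoneutral to mildly exothermic, which should place the transition state near the middle of the path. It judged that the formyl and trifluoromethyl groups would perturb the barrier only modestly, since neither would be conjugated with the forming diene.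

Unless something else is named, an energy here is an electronic energy at B3LYP-D3(BJ)/def2-SVP in the gas phase and a barrier is counted from the minimum at the reactant end of the path. The bond orders are of Wiberg's kind, in the IAO basis.

In how many stages does the path run? The blind forecast that the path would run in one stage holds: the path runs in one stage.

The bonds to look at are C9-C7 and C4-O5: 25% of the way along the stretch of the path in which the bonds change, the electronic energy at B3LYP-D3(BJ)/def2-SVP in the gas phase lies 23.8 kcal/mol above the minimum at the reactant end of the path; C9-C7 measures 1.59 Å (bond order 0.86), C4-O5 measures 1.90 Å (0.63).

Where does the transition state lie? The transition state lies at 51% of the stretch of the path in which the bonds change. The blind forecast that the transition state would be central holds: at the transition state the two breaking bonds stand, on average, at 53% of their change in bond order; under 40% counts as early and over 60% as late, so it is central; the per cent of the stretch measures something else, the place on the way.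

How high is the barrier? The calculation gives a 40.0 kcal/mol barrier in electronic energy above the minimum at the reactant end of the path at ωB97M-V/def2-TZVP//B3LYP-D3(BJ)/def2-SVP in the gas phase. The path's own profile has a 32.9 kcal/mol barrier in electronic energy above the minimum at the reactant end of the path at B3LYP-D3(BJ)/def2-SVP in the gas phase. The blind forecast of 35.0 kcal/mol for the barrier in electronic energy above the minimum at the reactant end of the path at B3LYP-D3(BJ)/def2-SVP in the gas phase came out 2.1 kcal/mol too high.

Do C4-O5 and C9-C7 change together or one after the other? C4-O5 reaches half of its change at 39% of the stretch of the path in which the bonds change, while C9-C7 reaches half of its change at 58% of that stretch. On the sequence, the blind forecast that C4-O5 would change before C9-C7 along the path holds: along the path C4-O5 changes before C9-C7.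

Then look again at C9-C7 and C4-O5: 96% of the way along the stretch of the path in which the bonds change, the electronic energy at B3LYP-D3(BJ)/def2-SVP in the gas phase lies 11.2 kcal/mol above the minimum at the reactant end of the path; C9-C7 measures 2.36 Å (bond order 0.09), C4-O5 measures 2.44 Å (0.03).

From the point at 96% of that stretch the energy has 21.1 kcal/mol yet to fall to the minimum at the product end of the path. For the step as a whole, the calculation has a -9.9 kcal/mol reaction energy in electronic energy between the minima at the two ends of the path at B3LYP-D3(BJ)/def2-SVP in the gas phase.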